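Notes to self on the carboxyl shift across the amidine. What the forecaster could see: the two drawn structures, the list of bonds that change, the method and the medium, and the questions asked. What it could not see: any energy, any length, any bond order from the calculation.

The reaction is `C/[N:2]=[C:5](\C)[NH:7][C:6](=O)O>>[H]/[N:7]=[C:5](\C)[N:2](C)[C:6](=O)O`. Reading the drawing: in `C/[N:2]=[C:5](\C)[NH:7][C:6](=O)O` the carboxyl carbon C6 sits on N7, which also carries a hydrogen. N2 carries a methyl group and is drawn with a double bond to C5. In `[H]/[N:7]=[C:5](\C)[N:2](C)[C:6](=O)O` the carboxyl carbon sits on N2 and the drawn double bond now runs from C5 to N7. So C6-N2 forms and N7-C6 breaks. N7-C5 rises to a double bond, and C5-N2 drops to a single bond. The reacting atoms N2, C5, N7 and C6 make a ring of four atoms at the transition state.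

Now the forecast. The forecaster pictured a single motion in which the lone pair on N2 would attack C6 while N7 would leave. It reasoned that a ring of four atoms should be costly to reach. It thought that C6 would have to pass through a roughly tetrahedral arrangement with two partial bonds to nitrogen at once. The forecaster held that the oxygen atoms on C6 would give that centre only limited help, and its guess for the barrier was set on that reasoning. On the position of the transition state, the forecaster argued that the two ends differ only in which nitrogen bears the methyl group and which the hydrogen. It expected the two ends to lie close in energy. The forecaster concluded that a shift of this kind should have a roughly symmetric, central transition state. For the lengths it expected two stretched partial bonds of like size, and it guessed that the forming one would be a little longer than the breaking one.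

Then the calculation, geometry before energy. The bond to be given up starts as N7-C6 at 1.38 Å at the reactant end of the path, and the new one ends as C6-N2 at 1.39 Å at the product end of the path. At the saddle point the calculation gives C6-N2 at 1.65 Å and N7-C6 at 1.68 Å at the transition state. Set side by side, C6-N2 at the transition state, 1.65 Å, and N7-C6, 1.68 Å, are about the same.

A word on conventions before the bond orders: the charges are IAO charges and the bond orders are of Wiberg's kind, in the IAO basis, at B3LYP-D3(BJ)/def2-SVP. For the two bonds to the carboxyl carbon the calculation gives a bond order of 0.63 for C6-N2 at the transition state and a bond order of 0.62 for N7-C6. The amidine backbone shows a bond order of 1.40 for N7-C5 and a bond order of 1.44 for C5-N2. As a measure of progress, on average the two forming and breaking bonds stand at 51% of their change in bond order. The charges I want to remember are those on the two nitrogens. N7 goes from N7 with a charge of -0.33 e at the reactant end of the path to N7 with a charge of -0.40 e at the transition state. N2 goes from N2 with a charge of -0.30 e at the reactant end of the path to N2 with a charge of -0.20 e at the transition state.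

Now the energies, with the convention stated once: barriers are counted from the minimum at the reactant end of the path; unless something else is named they are given in electronic energy, in the gas phase, at ωB97M-V/def2-TZVP//B3LYP-D3(BJ)/def2-SVP. For the climb to the four-membered ring the calculation gives a barrier of 33.8 kcal/mol in electronic energy above the minimum at the reactant end of the path at ωB97M-V/def2-TZVP//B3LYP-D3(BJ)/def2-SVP in the gas phase. Between the two isomers it gives a reaction energy of 2.7 kcal/mol in electronic energy between the minima at the two ends of the path at ωB97M-V/def2-TZVP//B3LYP-D3(BJ)/def2-SVP in the gas phase.

Verdicts, item by item. On the height of the climb: the blind forecast of 32.0 kcal/mol for the barrier in electronic energy above the minimum at the reactant end of the path at ωB97M-V/def2-TZVP//B3LYP-D3(BJ)/def2-SVP in the gas phase came out 1.8 kcal/mol too low, which counts as a hit. On where the saddle point lies along the path: the blind forecast that the transition state would be central holds: this is a central transition state. On the new bond to nitrogen: the blind forecast of 1.95 Å for C6-N2 at the transition state came out 0.30 Å too long. On the bond being given up: the forecast of 1.90 Å for N7-C6 came out 0.22 Å too long.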